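`NC(=O)[N+:9](O)([O-:3])[C:6](N)=O`

Two carbamoyl groups, a hydroxy group and the formally negative oxygen O3 all stand on one formally positive nitrogen, N9, in the reaction as drawn: `NC(=O)[N+:9](O)([O-:3])[C:6](N)=O>>NC(=O)[N:9](O)[O:3][C:6](N)=O`. What changes in this step is this: a carbon-oxygen bond forms and a carbon-nitrogen bond breaks; the class of this step holds steps that start from one molecule, taken from a public data set and computed anew, that share one pattern of such changes with it. Membership goes by the changing bonds and by which of them share an atom, not by what else the molecule bears; the largest member has 10 non-hydrogen atoms. The reactant is one uncharged molecule that carries two opposite formal charges on neighbouring atoms, plus on N9 and minus on O3. N9 has four bonds as drawn: to O3, to the hydroxy oxygen and to two carbonyl carbons. One of these carbons, C6, is the reacting one; it bears an amino group and a doubly bonded oxygen, and the second carbamoyl group on N9 has the same make-up. O3 has N9 as its sole neighbour. Between the two sides the C6-O3 bond forms and the N9-C6 bond breaks. At the saddle point the reacting atoms N9, O3 and C6 form a ring of three atoms. New in the product is the C6-O3 bond: O3 now links N9 and C6, N9 bears no formal charge, and C6 bears O3 in place of N9. The geometries come from B3LYP-D3(BJ)/def2-SVP; the barriers, electronic energies in the gas phase, count from the minimum at the reactant end of the path. 15.6 kcal/mol at B3LYP/def2-SVP, 16.3 kcal/mol at B3LYP-D3(BJ)/def2-SVP: this step's barrier moves by +0.7 kcal/mol between the two. In its class, 145 steps computed alike, the same change comes to +0.8 kcal/mol in the median and to between +0.2 kcal/mol and +1.2 kcal/mol in eight of ten: this step lies inside that span. A next step of this class computed alike: its barrier at B3LYP/def2-SVP plus the class's median, give or take 0.6 kcal/mol, is what to expect at B3LYP-D3(BJ)/def2-SVP: it held in eight of ten or more of these steps. This step's own barriers, 15.6 kcal/mol at B3LYP/def2-SVP and 16.3 kcal/mol at B3LYP-D3(BJ)/def2-SVP, differ by 0.7 kcal/mol; with the median added the sum reads 16.4 kcal/mol and misses by 0.1 kcal/mol: within the allowance. This step belongs to the 145 steps counted.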